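The question: how high is the barrier for the addition of `CSC=C=O` to `COC(=O)OCC=O`, and how far does that number differ from level to level for this one saddle point?

In `CS[CH:8]=[C:9]=O`, C8 carries a methylthio group and one hydrogen, and C9 carries the terminal oxygen. In `COC(=O)OC[CH:7]=[O:5]`, C7 is the aldehyde carbon, double-bonded to O5 and carrying one hydrogen; next to it stands a methylene group that bears the methyl carbonate group. The drawn product is `COC(=O)OC[C@@H:7]1[C@@H:8](SC)[C:9](=O)[O:5]1`. To reach it, C8-C7 forms and C9-O5 forms, so two bonds form in this step. C8-C9 drops to a single bond, and C7-O5 drops to a single bond. The product holds a four-membered ring of three carbons and one oxygen, with the methylthio group on one ring carbon and the methylene group on its neighbour, while the third ring carbon keeps its double bond to oxygen.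

The saddle point and the minima on both sides were optimised at B3LYP-D3(BJ)/def2-SVP, and every other level here is a single point on those geometries. How high is the barrier, and what does the whole step release? The level is B3LYP-D3(BJ)/def2-SVP in the gas phase and the energies are given in electronic energy, unless something else is named; a barrier is counted from the separated molecules. For this addition the calculation finds a barrier in electronic energy above the separated molecules at B3LYP-D3(BJ)/def2-SVP in the gas phase that comes to 14.7 kcal/mol. The whole step comes out with a -33.3 kcal/mol reaction energy in electronic energy between the separate, relaxed molecules of the two sides at B3LYP-D3(BJ)/def2-SVP in the gas phase.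

What does each of the other levels give? One of them shares its basis set with the geometry's own level, and its turn comes next. For the addition, this single point gives a barrier in electronic energy above the separated molecules at PBE0-D3(BJ)/def2-SVP//B3LYP-D3(BJ)/def2-SVP in the gas phase that comes to 13.2 kcal/mol. The whole step then carries a -41.1 kcal/mol reaction energy in electronic energy between the separate, relaxed molecules of the two sides at PBE0-D3(BJ)/def2-SVP//B3LYP-D3(BJ)/def2-SVP in the gas phase. In electronic energy in the gas phase, the change from B3LYP-D3(BJ)/def2-SVP to PBE0-D3(BJ)/def2-SVP//B3LYP-D3(BJ)/def2-SVP lowers the barrier, counted from the separated molecules, by 1.5 kcal/mol.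

The remaining level differs from the geometry's own level in functional and in basis set. Its single point on the saddle point gives a barrier in electronic energy above the separated molecules at M06-2X/6-31G(d)//B3LYP-D3(BJ)/def2-SVP in the gas phase that comes to 19.9 kcal/mol. For the whole step it gives a -37.9 kcal/mol reaction energy in electronic energy between the separate, relaxed molecules of the two sides at M06-2X/6-31G(d)//B3LYP-D3(BJ)/def2-SVP in the gas phase. In electronic energy in the gas phase, the change from B3LYP-D3(BJ)/def2-SVP to M06-2X/6-31G(d)//B3LYP-D3(BJ)/def2-SVP raises the barrier, counted from the separated molecules, by 5.2 kcal/mol.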